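One bond to make and one to break: in `c1cc(/[CH:7]=[CH:6]/[CH2:9][SiH3:4])co1>>c1cc([C@@H:7]([SiH3:4])[CH:6]=[CH2:9])co1`, Si4-C7 forms and Si4-C9 breaks. Si4 leaves C9 for C7 across a chain of three carbon atoms, and along that chain C9-C6 rises to a double bond while C6-C7 drops to a single bond. This reactant bears a 3-furyl group on C7. Its partner in the comparison, `FC(F)(F)c1ccc(/[CH:7]=[CH:6]/[CH2:9][SiH3:4])cc1`, bears a 4-(trifluoromethyl)phenyl group on the same atom, and the two molecules differ in nothing else. The change therefore sits directly on an atom that gains a bond, and two bonds away from C9, the atom that loses one.

What does this exchange do to the barrier? Does the transition state register it at Si4-C7, the bond at the substituted carbon, at Si4-C9, or at neither? Where does the step end in each case?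

Unless something else is named, an energy here is an electronic energy at ωB97M-V/def2-TZVP on geometries from B3LYP-D3(BJ)/def2-SVP in the gas phase, and a barrier is counted from the reactant at its lowest located minimum. For this pair, going from the 4-(trifluoromethyl)phenyl member to the 3-furyl member raises the barrier in electronic energy above the reactant at its lowest located minimum at ωB97M-V/def2-TZVP//B3LYP-D3(BJ)/def2-SVP in the gas phase by 2.3 kcal/mol, from 46.8 kcal/mol to 49.1 kcal/mol.

The next matter is the transition state of each member. By bond order is meant the Wiberg bond order in the IAO basis, by charge the IAO charge, at B3LYP-D3(BJ)/def2-SVP. The bond to look at is Si4-C7, at the carbon that carries the group, and then Si4-C9. In the optimised structures, Si4-C9 at the transition state of the 3-furyl member, 2.41 Å, is longer than Si4-C7, 2.33 Å, and Si4-C9 at the transition state of the 4-(trifluoromethyl)phenyl member, 2.43 Å, is longer than Si4-C7, 2.35 Å. Set side by side, the two members are about the same in the Si4-C7 distance, the Si4-C9 distance, the charge on Si4 and the charge on C7, all at the transition state.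

How far has each bond come? Si4-C9 is further along than Si4-C7 at the transition state of the 3-furyl member, and Si4-C9 is further along than Si4-C7 at the transition state of the 4-(trifluoromethyl)phenyl member. As for the position of the saddle point on the path, the transition state is central in both members. The atom that Si4 departs from remains to be considered, and the calculation has C9 with a charge of -0.42 e at the transition state of the 3-furyl member and C9 with a charge of -0.40 e at the transition state of the 4-(trifluoromethyl)phenyl member.

Where does the step end? The reaction energy in electronic energy between the separate, relaxed molecules of the two sides at ωB97M-V/def2-TZVP//B3LYP-D3(BJ)/def2-SVP in the gas phase for the 4-(trifluoromethyl)phenyl member, 4.5 kcal/mol, and that for the 3-furyl member, 4.9 kcal/mol, are about the same. A second pair of barriers closes the comparison: the barrier in electronic energy above the reactant at its lowest located minimum at B3LYP-D3(BJ)/def2-SVP in the gas phase for the 3-furyl member, 50.1 kcal/mol, is higher than that for the 4-(trifluoromethyl)phenyl member, 47.5 kcal/mol.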